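Which bond on this board forms first? We write the step out: `Br/[CH:1]=[CH:7]/[CH:3]=[CH2:6].C[C:4](C(=O)C(F)(F)F)=[CH2:5]>>C[C@@:4]1(C(=O)C(F)(F)F)[C@H:1](Br)[CH:7]=[CH:3][CH2:6][CH2:5]1`. The step drawn here, read from left to right, is a Diels-Alder reaction. Partner A is `[CH2:6]=[CH:3]/[CH:7]=[CH:1]/Br`, which bears C1, C3, C6 and C7, and partner B is `[CH2:5]=[C:4](C)C(=O)C(F)(F)F`, which bears C4 and C5.

We read the drawing atom by atom. Two bonds form, C6-C5 and C1-C4, and they close a six-membered ring through C4, C1, C7, C3, C6 and C5. C3-C7 rises to a double bond, while C6-C3, C7-C1 and C5-C4 each drop to a single bond. Now the substituents. C6 and C5 are both methylene ends. C1 carries the bromine and one hydrogen, and C4 carries a methyl group and the trifluoroacetyl group. So one new bond joins two methylene ends, and the other joins the two substituted carbons. Do the two bonds grow in step, or does one of them go on alone? Which partner gives electrons, and what does each partner pay to get into shape?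

Let us go to the saddle point. The shape there is endo, with the carbonyl of the trifluoroacetyl group s-cis to the C5-C4 double bond and the reacting atoms in a ring of six atoms. The optimised structure has 1.99 Å for C6-C5 and 2.91 Å for C1-C4 at the transition state. We set beside these C6-C5 at 1.53 Å at the product end of the path and C1-C4 at 1.55 Å. To say how far each bond has come, we need a yardstick: by bond order is meant the Wiberg bond order in the IAO basis, by charge the IAO charge, at B3LYP-D3(BJ)/def2-SVP. C6-C5 has covered 49% of the way to its product bond order at the transition state, and C1-C4 has covered 12% of the way to its product bond order. On average the two forming bonds stand at 30% of their change in bond order, and this is an early transition state. Along the path C6-C5 changes before C1-C4, and the path runs in two stages through a single transition state, with no minimum between them.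

What of the drawn double bonds? The saddle point shows a C6-C3 bond order of 1.42 at the transition state, a C7-C1 bond order of 1.63 and a C5-C4 bond order of 1.39. The inner bond of partner A shows a C3-C7 bond order of 1.28. What motion carries the system across? The saddle point has a single imaginary frequency of 469i cm-1, and of the stretching of the two forming bonds in the imaginary mode, C6-C5 makes up 96%.

Which partner gives electrons? Partner A has given up 0.16 e of charge at the transition state, and partner B has taken up 0.16 e of charge at the transition state. For the energies we fix the convention: unless something else is named, an energy here is a free energy (harmonic, 1 atm) at ωB97M-V/def2-TZVP on geometries from B3LYP-D3(BJ)/def2-SVP in the gas phase and a barrier is counted from the separated molecules. The frontier orbitals come next: the gap from the HOMO of partner A to the LUMO of partner B at B3LYP-D3(BJ)/def2-SVP, 4.0 eV, is smaller than the gap from the HOMO of partner B to the LUMO of partner A at B3LYP-D3(BJ)/def2-SVP, 6.5 eV. What does the bending cost? The electronic distortion energy of partner A at B3LYP-D3(BJ)/def2-SVP in the gas phase, 14.3 kcal/mol, and that of partner B, 14.0 kcal/mol, are about the same. Against that cost stands an electronic interaction energy of -20.0 kcal/mol between the two distorted partners at the transition state at B3LYP-D3(BJ)/def2-SVP in the gas phase.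

How high is the climb, then? The step has a barrier of 32.1 kcal/mol at ωB97M-V/def2-TZVP//B3LYP-D3(BJ)/def2-SVP in the gas phase, in free energy (harmonic, 1 atm), above the separated molecules. Where does it end? The step closes with a -24.8 kcal/mol reaction energy at ωB97M-V/def2-TZVP//B3LYP-D3(BJ)/def2-SVP in the gas phase, in free energy (harmonic, 1 atm), between the separate, relaxed molecules of the two sides.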